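`O=S(=O)(c1ccccc1)/[CH:2]=[CH:8]/[CH:6]=[CH2:4].N#C[C:7]#[C:5]C#N>>N#C[C:7]1=[C:5](C#N)[C@H:2](S(=O)(=O)c2ccccc2)[CH:8]=[CH:6][CH2:4]1`

`C[Si](C)(C)O/[CH:2]=[CH:8]/[CH:6]=[CH2:4].N#C[C:7]#[C:5]C#N>>C[Si](C)(C)O[C@@H:2]1[CH:8]=[CH:6][CH2:4][C:7](C#N)=[C:5]1C#N`

Each of the two reactions drawn here, read from left to right, is a Diels-Alder reaction with an alkyne as the dienophile.

Both reactions share their dienophile, an alkyne whose two carbons, C7 and C5, each carry a cyano group. Both also share the carbon skeleton of the diene, an open chain of four carbons running C4, C6, C8, C2, with double bonds at C4-C6 and C8-C2. C4 is an unsubstituted methylene end; C6 and C8 each carry one hydrogen. In the phenylsulfonyl member and the trimethylsiloxy member alike, two bonds form, C4-C7 and C2-C5, and no bond breaks. C4-C6 drops to a single bond, C8-C2 drops to a single bond, and C6-C8 rises to a double bond. C7-C5, drawn as a triple bond in the alkyne, is drawn as a double bond in the product. The one group that differs stands on C2, an end carbon of the diene and an atom that gains a bond in the reaction. In the phenylsulfonyl member C2 is bound to the sulfur of the phenylsulfonyl group, which carries two oxygens and a phenyl ring; in the trimethylsiloxy member C2 is bound to an oxygen that is in turn bound to a silicon carrying three methyl groups. Each product is a ring of six carbons, with double bonds at C6-C8 and C7-C5. There C4 is a ring methylene, the cyano groups remain on C7 and C5, and C2 holds its group and one hydrogen between C5 and C8.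

All barriers here are electronic energies from one level, B3LYP-D3(BJ)/def2-SVP; the geometries come from the gas phase for both media; for either member a barrier is the height above the separated molecules; gaps of 1.0 kcal/mol or less are left uncalled.

In the gas phase the calculation gives 15.7 kcal/mol for the phenylsulfonyl member and 3.3 kcal/mol for the trimethylsiloxy member, a gap of 12.4 kcal/mol with the trimethylsiloxy member as the lower.

The phenylsulfonyl member's barrier stands at 14.8 kcal/mol and the trimethylsiloxy member's at 2.6 kcal/mol in a conductor-like polarizable continuum model of toluene; the trimethylsiloxy member's is the lower by 12.2 kcal/mol.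

Set against the gas phase, the conductor-like model of toluene moves the phenylsulfonyl member's barrier by -0.9 kcal/mol and the trimethylsiloxy member's by -0.7 kcal/mol; taken as the trimethylsiloxy member's barrier less the phenylsulfonyl member's, the gap is -12.4 kcal/mol in the gas phase and -12.2 kcal/mol in the conductor-like model of toluene, a move of 0.2 kcal/mol.

For the 210 pairs counted in this class, which 233 reactions make up, the sizes of the moves have these medians: 0.3 kcal/mol for a barrier, 0.2 kcal/mol for a gap; for eight of ten gaps the move is 0.5 kcal/mol or less; of the 135 pairs whose gap is called in the gas phase, the order in the conductor-like model of toluene is the same in 126, the reverse in none and too close to call in 9; the class's count takes in this pair too.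

As for a further pair of this class, the gap in the conductor-like model of toluene is estimated as the gap in the gas phase, plus or minus 0.5 kcal/mol in eight cases of ten; a barrier by itself moves by 0.3 kcal/mol in the median, more than a gap (0.2 kcal/mol) but less than twice as far; the 0.5 kcal/mol comes from the spread of the gaps' moves and says nothing of the error of the continuum model.

This pair's gap moves by 0.2 kcal/mol, within the allowance of 0.5 kcal/mol; the pair's order holds: the trimethylsiloxy member has the lower barrier in the gas phase and in the conductor-like model of toluene.

How often such an estimate holds was counted on some computed cases of the class; for further cases it may hold less often.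

With the geometries unchanged, a better level, ωB97M-V/def2-TZVP, gives gas-phase barriers of 21.8 kcal/mol for the phenylsulfonyl member and 10.8 kcal/mol for the trimethylsiloxy member.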